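`O=[C:8]=[CH:3]Br.C[Si](C)(C)OC[CH:6]=[O:1]>>C[Si](C)(C)OC[C@H:6]1[C@H:3](Br)[C:8](=O)[O:1]1`

`O=[C:8]=[CH:3]F.C[Si](C)(C)OC[CH:6]=[O:1]>>C[Si](C)(C)OC[C@H:6]1[C@H:3](F)[C:8](=O)[O:1]1`

One class holds both reactions shown: taken from left to right as drawn, either one is a [2+2] cycloaddition of a ketene with a carbonyl compound to a beta-lactone.

A single atom changes between the two structures: C3 bears bromine in the bromo member and fluorine in the fluoro member. On the left-hand side of each reaction stand two separate molecules. One is a ketene, in which C3 holds the halogen and a hydrogen and is doubly bonded to C8, and C8 carries the carbonyl oxygen. The other is an aldehyde whose carbonyl group consists of C6 and O1, and whose C6 is attached to a methylene group that bears the oxygen of the trimethylsilyl ether. The right-hand side of each reaction is one molecule with a four-membered ring, a beta-lactone. Two bonds are new there, in both members: C3-C6 forms and C8-O1 forms. C3-C8 drops to a single bond, and C6-O1 drops to a single bond. The ring runs C3, C6, O1, C8 and back to C3. The halogen stands directly on an atom whose bonds change: on the left-hand side on the ketene's terminal carbon C3, on the right-hand side on the ring carbon C3, which lies between C6 and C8.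

A reaction energy is, for both members, the difference between the separate, relaxed molecules of the two sides, left-hand side subtracted from right-hand side; the structures of reactants and products were optimised once, in the gas phase, and both media use them; neither the kind of energy nor the level changes: each number is an electronic reaction energy at B3LYP-D3(BJ)/def2-SVP; reaction energies are ranked with their signs, the more negative being the lower, and not ranked at 1.0 kcal/mol or less apart.

The bromo member's reaction energy in the gas phase amounts to -39.3 kcal/mol, the fluoro member's to -47.1 kcal/mol; the fluoro member's reaction energy is the lower of the two, by 7.8 kcal/mol.

In a conductor-like polarizable continuum model of toluene the reaction energy of the bromo member is -39.1 kcal/mol and that of the fluoro member -46.8 kcal/mol; the fluoro member's reaction energy is the lower of the two, by 7.7 kcal/mol.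

On paper, the fluoro member's reaction forwards and the bromo member's backwards add up to an exchange, whose energy is the fluoro member's reaction energy less the bromo member's.

The step from the gas phase to the conductor-like model of toluene changes the reaction energy of the bromo member by +0.2 kcal/mol and that of the fluoro member by +0.3 kcal/mol; that takes the difference from -7.8 kcal/mol to -7.7 kcal/mol: a change of 0.1 kcal/mol.

Within the class (461 counted pairs from 357 reactions), a pair's difference changes by a median of 0.2 kcal/mol, against 0.2 kcal/mol for a reaction energy alone, both as sizes; in eight pairs out of ten the change is 0.4 kcal/mol or less; a lower member is named in the gas phase in 393 pairs; in the conductor-like model of toluene that member stays lower in 387, gives way in none, and the call is too close in 6; this pair is part of that count.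

In the case of one more pair from this class, carry the difference in the gas phase over unchanged; eight times out of ten the difference in the conductor-like model of toluene lies within 0.4 kcal/mol of that; the ranking is kept in 387 of 393 ranked pairs; here the difference is no steadier than a single reaction energy, whose median shift is 0.2 kcal/mol against 0.2 kcal/mol; the counts compare one setting with the other and give no verdict on the continuum model.

In this pair the difference changes by 0.1 kcal/mol, within the rule's 0.4 kcal/mol; the ranking is the same both times: the fluoro member lies lower in the gas phase and in the conductor-like model of toluene.

How often such an estimate holds was counted on some computed cases of the class; for further cases it may hold less often.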